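Which bonds change in the step `C[N+:7]([C-:2](OC(F)(F)F)[CH:3]=[CH2:8])=[CH2:9]>>C[N:7]1[C:2](OC(F)(F)F)=[CH:3][CH2:8][CH2:9]1`, and how large is its barrier in the calculations?

On C2 sits a trifluoromethoxy group, bound through its oxygen, and C2 also carries the formal negative charge and no hydrogen. Next to C2 stands N7, which bears a methyl group and the formal positive charge. N7 also holds C9, a methylene end, through a double bond. On the other side of C2 stands C3, which bears one hydrogen and is joined through a double bond to C8, a second methylene end. The step drawn here, read from left to right, is a 1,5-electrocyclisation of a C-vinyl azomethine ylide.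

The open chain of the reactant `[CH2:8]=[CH:3][C-:2](OC(F)(F)F)[N+:7](=[CH2:9])C` runs C9, N7, C2, C3, C8, and the two methylene ends are the atoms that meet. C9-C8 forms, and it is the one new bond as drawn; no bond breaks as drawn. C2-C3 rises to a double bond. C3-C8 drops to a single bond, and N7-C9 drops to a single bond. The methyl group on N7, the trifluoromethoxy group on C2 and the hydrogen on C3 remain on those atoms, and none of them takes part in a bond that changes. The product `C[N:7]1[CH2:9][CH2:8][CH:3]=[C:2]1OC(F)(F)F` has a five-membered ring with N7 as its one nitrogen, closed by C9-C8, and it has no formal charges; C2 now bears the trifluoromethoxy group on a ring double bond to C3, and N7 is a neutral ring nitrogen with its methyl group.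

Barriers from the reactant at its lowest located minimum, in electronic energy, in the gas phase, on geometries optimised at B3LYP-D3(BJ)/def2-SVP. This step's barrier is 10.4 kcal/mol at B3LYP-D3(BJ)/def2-SVP and 8.5 kcal/mol at ωB97M-V/def2-TZVP: it moves by -1.9 kcal/mol. The class's own record, 93 steps computed alike: a median move of -1.6 kcal/mol, eight of ten from -1.9 kcal/mol to -0.6 kcal/mol: this step lies at the lower edge of that span. The barrier at B3LYP-D3(BJ)/def2-SVP with the class's median added came within 1.0 kcal/mol of the barrier at ωB97M-V/def2-TZVP in eight of ten or more of these steps: allow for as much on a next step of the class. On this step itself 10.4 kcal/mol with the median added gives 8.8 kcal/mol, 0.3 kcal/mol from the 8.5 kcal/mol at ωB97M-V/def2-TZVP: within that allowance; taken as it is, the barrier at B3LYP-D3(BJ)/def2-SVP misses that at ωB97M-V/def2-TZVP by 1.9 kcal/mol; this step is one of the 93 steps counted.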